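`CC(C)(C)[C:10]1=[C:1](c2ccco2)[C:3](=[O:6])[C:8](=[O:9])[O:5]1>>CC(C)(C)[C:10]([C:1](c1ccco1)=[C:3]=[O:6])=[O:5].[C-:8]#[O+:9]`

`CC(C)(C)[C:10]1=[C:1](C(F)(F)F)[C:3](=[O:6])[C:8](=[O:9])[O:5]1>>CC(C)(C)[C:10]([C:1](C(F)(F)F)=[C:3]=[O:6])=[O:5].[C-:8]#[O+:9]`

The pair shown is made of two reactions of a single class: from left to right as drawn, a loss of carbon monoxide from a furan-2,3-dione to an alpha-oxoketene each time.

Both reactions start from the same frame: a five-membered ring of C10, C1, C3, C8 and O5, with a tert-butyl group on C10, a ring double bond between C10 and C1, and carbonyl oxygens O6 on C3 and O9 on C8. In the 2-furyl member and the trifluoromethyl member alike, the left-hand side is one molecule and the right-hand side is two: an open chain and carbon monoxide, the latter made of C8 and O9. Two bonds break, O5-C8 and C8-C3, and the ring is gone. No two atoms are joined on the right-hand side that were unjoined on the left-hand side; the new bonds are added bonds between atoms already linked. O5-C10 rises to a double bond, which makes C10 a ketone carbon. C3-C1 rises to a double bond, which gives the ketene unit of C1, C3 and O6. C1-C10 drops to a single bond. C8-O9, drawn double on the left-hand side, is a triple bond on the right-hand side.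

The one group changed is the substituent on C1: a 2-furyl ring in the 2-furyl member, a trifluoromethyl group in the trifluoromethyl member. On each side it sits directly on an atom whose bonds change. On the left-hand side C1 is the ring atom between C10 and C3; on the right-hand side C1 is the chain atom between the ketone carbon C10 and the ketene carbon C3. C8, the atom that ends up in carbon monoxide, is further off, bonded to C3 on the left-hand side.

The level B3LYP-D3(BJ)/def2-SVP and the gas phase are common to the four reaction energies; reaction energies are ranked with their signs, the more negative being the lower, and not ranked at 1.0 kcal/mol or less apart; one definition serves both members: right-hand side less left-hand side, taken between the separate, relaxed molecules of the two sides; neither kind of energy has structures of its own: structures and harmonic frequencies are those of B3LYP-D3(BJ)/def2-SVP; each free energy is that of ideal gases at 1 atm and 298.15 K; two product molecules have more free motion than the one reactant had, and only the free energy counts that gain of entropy.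

For the reaction energy in electronic energy the calculation returns 24.6 kcal/mol for the 2-furyl member and 20.9 kcal/mol for the trifluoromethyl member; the two differ by 3.7 kcal/mol, with the trifluoromethyl member the lower.

In free energy the 2-furyl member shows a reaction energy of 8.7 kcal/mol, the trifluoromethyl member one of 5.2 kcal/mol; the trifluoromethyl member's reaction energy is the lower of the two, by 3.5 kcal/mol.

Run the trifluoromethyl member's reaction forwards and the 2-furyl member's backwards, on paper: the energy of that exchange is the trifluoromethyl member's reaction energy less the 2-furyl member's.

From electronic energy to free energy, -15.9 kcal/mol is the shift of the 2-furyl member's reaction energy and -15.7 kcal/mol that of the trifluoromethyl member's; with its sign, the difference is -3.7 kcal/mol before and -3.5 kcal/mol after the change, 0.2 kcal/mol apart.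

Within the class (341 counted pairs from 235 reactions), this change of the kind of energy shifts a reaction energy by 15.7 kcal/mol and the difference within a pair by 0.3 kcal/mol, median sizes; in eight pairs out of ten the difference changes by at most 0.6 kcal/mol; for the 196 pairs that can be ranked in electronic energy, the ranking in free energy is the same in 188, reversed in none and too close to call in 8; this pair was itself counted.

For one more pair from the class, the difference in electronic energy serves as the estimate in free energy, to within 0.6 kcal/mol eight times out of ten; of the 196 ranked pairs the ranking survives in 188; one reaction energy alone shifts by 15.7 kcal/mol in the median, at least double the 0.3 kcal/mol of a difference; the counts compare one setting with the other and give no verdict on the harmonic treatment.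

For this pair the rule is off by 0.2 kcal/mol, a miss within the 0.6 kcal/mol that covers eight pairs in ten; in electronic energy as in free energy, the lower reaction energy belongs to the trifluoromethyl member.

How often such an estimate holds was counted on some computed cases of the class; for further cases it may hold less often.

On the same geometries the more reliable ωB97M-V/def2-TZVP gives electronic reaction energies of +16.0 kcal/mol for the 2-furyl member and +13.0 kcal/mol for the trifluoromethyl member. In free energy that makes -2.7 kcal/mol for the trifluoromethyl member, which is downhill, not uphill.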